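I have these two molecules in front of me: how high is the climb between them, and how close did a forecast from the structures alone come?

Let us start with what the forecaster could see. It saw the structures, the bonds that change and what was asked, and it saw no number of the calculation. Here is the reaction as drawn: `CO[c:2]1[cH:3][cH:7]o[cH:9]1.CC/[CH:6]=[N:1]/C>>CC[C@@H:6]1[C@@H:7]2O[C@@H:9]([C:2](OC)=[CH:3]2)[N:1]1C`. As drawn, from left to right, this step is a hetero-Diels-Alder reaction of a diene with a heterodienophile. Partner A is `CO[c:2]1[cH:3][cH:7]o[cH:9]1`, which bears C2, C3, C7 and C9, and partner B is `CC/[CH:6]=[N:1]/C`, which bears N1 and C6. In partner A the five-membered ring holds one oxygen flanked by C7 and C9, and a methoxy group stands on C2. Partner B has an ethyl group on C6 and a methyl group on N1. Two bonds form, C7-C6 and C9-N1, and the ring oxygen ends up as a bridge between C7 and C9. In the drawn product C3-C2 rises to a double bond and C6-N1 drops to a single bond.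

From there the forecaster reasoned toward a barrier. It reasoned that the ring would give up its special stabilisation once C7 and C9 were pulled out of conjugation. An open-chain diene would pay no such price. The forecaster judged partner B weakly activated, since it saw no electron-withdrawing group there. It expected the methoxy group to raise the occupied orbital of partner A, but it also expected the largest orbital coefficient to fall on C9, the atom that would bond to nitrogen. The forecaster concluded that the step would be demanding.

The forecaster thought that the two new bonds would form unequally. It reasoned that C7-C6 would advance first, since that bond would join two carbon centres with good orbital overlap. It expected C9-N1 to trail, since that bond would involve the lone-pair-bearing nitrogen and the carbon next to the methoxy-bearing C2. The forecaster reasoned that the lost ring stabilisation and the weakly reactive partner would push the transition state some way along the path. It expected the bonds to remain far from their final lengths, and it concluded that the transition state would be central.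

Now to the calculation. For everything that comes next, energies are given in electronic energy at ωB97M-V/def2-TZVP//B3LYP-D3(BJ)/def2-SVP in the gas phase and a barrier is counted from the separated molecules, unless something else is named. The calculation locates a saddle point with a single imaginary frequency of 554i cm-1, and the path has a single stage. Looking across the two molecules at their frontier orbitals, the gap from the HOMO of partner A to the LUMO of partner B at B3LYP-D3(BJ)/def2-SVP, 5.8 eV, is smaller than the gap from the HOMO of partner B to the LUMO of partner A at B3LYP-D3(BJ)/def2-SVP, 7.0 eV.

What does it cost to bend the molecules into their saddle-point shapes? Partner A needs 25.9 kcal/mol of electronic energy to distort partner A into its transition-state shape at B3LYP-D3(BJ)/def2-SVP in the gas phase. Partner B needs 17.7 kcal/mol of electronic energy to distort partner B into its transition-state shape at B3LYP-D3(BJ)/def2-SVP in the gas phase. Against these stands an electronic interaction energy of -19.7 kcal/mol between the two distorted partners at the transition state at B3LYP-D3(BJ)/def2-SVP in the gas phase. The 25.9 kcal/mol of electronic energy to distort partner A, the 17.7 kcal/mol of electronic energy to distort partner B and the electronic interaction energy of -19.7 kcal/mol between them add up to the barrier of 23.9 kcal/mol in electronic energy above the separated molecules at B3LYP-D3(BJ)/def2-SVP in the gas phase. The main figure for the climb is a barrier that comes to 26.9 kcal/mol above the separated molecules, in electronic energy at ωB97M-V/def2-TZVP//B3LYP-D3(BJ)/def2-SVP in the gas phase. The blind forecast of 27.0 kcal/mol for the barrier in electronic energy above the separated molecules at ωB97M-V/def2-TZVP//B3LYP-D3(BJ)/def2-SVP in the gas phase was 0.1 kcal/mol too high, which counts as a hit. Beyond the saddle point the path reaches the bridged product, with a reaction energy of -8.7 kcal/mol between the separate, relaxed molecules of the two sides, in electronic energy at ωB97M-V/def2-TZVP//B3LYP-D3(BJ)/def2-SVP in the gas phase.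

Turn now to the bond between the two carbons. The optimised structure has C7-C6 measuring 2.01 Å at the transition state. The forecast of 2.12 Å for C7-C6 was 0.11 Å too long, which counts as a hit. The path closes with C7-C6 measuring 1.57 Å at the product end of the path.

The other new bond joins nitrogen to carbon. The same structure has C9-N1 measuring 2.09 Å at the transition state. The forecast of 2.35 Å for C9-N1 was 0.26 Å too long. The path closes with C9-N1 measuring 1.49 Å at the product end of the path.

For the bonding at the saddle point, by bond order is meant the Wiberg bond order in the IAO basis, by charge the IAO charge, at B3LYP-D3(BJ)/def2-SVP. How far have the bonds come? The two new bonds stand at C7-C6 with a bond order of 0.50 at the transition state and C9-N1 with a bond order of 0.40. Within the old ring the calculation has C3-C2 with a bond order of 1.48, C7-C3 with a bond order of 1.25 and C2-C9 with a bond order of 1.22. The old double bond of partner B appears as C6-N1 with a bond order of 1.41. Between the molecules, partner A has given up 0.15 e of charge at the transition state, and partner B has taken up 0.15 e of charge at the transition state. In the motion across the saddle point, C7-C6 makes up 64% of the stretching of the two forming bonds in the imaginary mode, and C9-N1 makes up 36% of the stretching of the two forming bonds in the imaginary mode. C7-C6 has covered 52% of the way to its product bond order at the transition state, and C9-N1 has covered 42% of the way to its product bond order. The pair has a synchronicity of 0.89 at the transition state. The two forming bonds have made 47% of their change in bond order on average at the transition state. The blind forecast that the transition state would be central holds: the transition state is central.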